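Which bonds are at stake in `COC[C@H:1]1[CH2:8][C:2](c2ccccc2)=[N:6]1>>COC/[CH:1]=[N:6]\[C:2](c1ccccc1)=[CH2:8]`? C8-C1 breaks. C8-C2 rises to a double bond, N6-C1 rises to a double bond, and C2-N6 drops to a single bond. As drawn, from left to right, this step is a four-electron ring opening of a 1-azetine.

The drawn reactant is a four-membered ring holding one nitrogen. C1 carries the methoxymethyl group and one hydrogen, C2 carries the phenyl group, and C8 is the methylene between C1 and C2. In the product an open chain runs from C1 through N6 and C2 to a methylene end at C8, with the phenyl group on C2.

What has to be known? The one bond that is cut is C8-C1. How long is it at the start of the path, and how long at the transition state? The calculation has a C8-C1 distance of 1.56 Å at the reactant end of the path, then a C8-C1 distance of 2.17 Å at the transition state. A distance alone leaves open how much of a bond remains, and it is silent on the other three bonds. By bond order is meant the Wiberg bond order in the IAO basis, by charge the IAO charge, at B3LYP-D3(BJ)/def2-SVP. The transition state holds C8-C1 with a bond order of 0.52 at the transition state, and C8-C1 has covered 48% of the way to its product bond order. And the two bonds bound for double-bond character? The same structure shows C8-C2 with a bond order of 1.33 and N6-C1 with a bond order of 1.38. The remaining ring bond appears as C2-N6 with a bond order of 1.46.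

Where does this structure lie between the two ends? The saddle point is central. Does anything interrupt the way there? The path runs in one stage.

Does the cut pile charge onto one of its two ends? For the methylene end, the path has a charge of -0.30 e on C8 at the reactant end of the path, then a charge of -0.35 e on C8 at the transition state. For the other end, it has a charge of 0.02 e on C1 at the reactant end of the path, then a charge of 0.05 e on C1 at the transition state.

What remains is the cost of the step, and that needs a convention. Energies are given in free energy (low modes after Grimme, 1 M) at PBE0-D3(BJ)/def2-TZVP//B3LYP-D3(BJ)/def2-SVP in the gas phase, unless something else is named, and a barrier is counted from the reactant at its lowest located minimum. How high is the climb? The calculation arrives at a 38.8 kcal/mol barrier in free energy (low modes after Grimme, 1 M) above the reactant at its lowest located minimum at PBE0-D3(BJ)/def2-TZVP//B3LYP-D3(BJ)/def2-SVP in the gas phase. And where does the step end? The open chain and the ring stand apart by a reaction energy of 2.5 kcal/mol in free energy (low modes after Grimme, 1 M) between the separate, relaxed molecules of the two sides at PBE0-D3(BJ)/def2-TZVP//B3LYP-D3(BJ)/def2-SVP in the gas phase.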